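In `C[Si](C)(C)[C:2]1=[CH:4][C@H:9](C)[C:7](=[O:6])[CH2:8]1>>C[Si](C)(C)[C:2](/[CH:4]=[CH:9]/C)=[CH2:8].[C-:7]#[O+:6]` two bonds must break, C9-C7 and C8-C7, and both join the carbonyl carbon C7 to the rest of the ring. No two atoms that stand apart in the reactant end up bonded in the products, so what has to be made is bond order between atoms already joined. C9-C4 rises to a double bond, C2-C8 rises to a double bond, C4-C2 drops to a single bond, and C7-O6 rises to a triple bond.

The reactant `C[Si](C)(C)[C:2]1=[CH:4][C@H:9](C)[C:7](=[O:6])[CH2:8]1` is a ketone with a five-membered ring. C7 carries O6 and has two ring neighbours: the methylene carbon C8 and the carbon C9, which bears a hydrogen and the methyl group. C2 and C4 are the two ends of the ring double bond. C2 carries the trimethylsilyl group and is bonded to C8; C4 bears a hydrogen and is bonded to C9. Each carbon that loses its bond to C7 is therefore attached to one end of the double bond. With C7 gone, the ring is gone too, and C8, C2, C4 and C9 remain as an open chain of four carbons, the backbone of the diene `[CH2:8]=[C:2](/[CH:4]=[CH:9]/C)[Si](C)(C)C`. In that diene C8 is a methylene end, the trimethylsilyl group stays on the inner carbon C2, and C9 carries the methyl group. The stereocentre at C9 is lost: C9 is a doubly bonded carbon in the product, drawn with its methyl group trans to C2 across C9-C4. C7 and O6 leave as the two-atom molecule `[C-]#[O+]`, drawn with a formal negative charge on carbon and a formal positive charge on oxygen. One reactant thus gives two products in this step.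

How high is the barrier to this fragmentation?

No structure was relaxed in a solvent: each number there rests on single points at the gas-phase geometries and is set against the gas phase; energies are electronic, at B3LYP-D3(BJ)/def2-SVP, the barrier counted from the minimum at the reactant end of the path; 0.5 kcal/mol or less counts as about the same. The calculation assigns the departure of C7 and O6 from the ring a barrier of 51.4 kcal/mol in the gas phase. For acetonitrile, the conductor-like model raises the barrier by 2.1 kcal/mol; SMD raises it by 3.4 kcal/mol. For toluene, the conductor-like model raises the barrier by 1.2 kcal/mol; SMD raises it by 2.6 kcal/mol. Acetonitrile leaves the barrier 0.9 kcal/mol above where toluene leaves it, both in the conductor-like model. The charges are IAO charges. The labelled atoms are the ring carbons C2, C4, C9, C7 and C8 of `C[C@H:9]1[CH:4]=[C:2]([Si](C)(C)C)[CH2:8][C:7]1=[O:6]` and the carbonyl oxygen O6; at them C9-C7 and C8-C7 break, C9-C4 and C2-C8 rise to double bonds, C7-O6 rises to a triple bond, and C4-C2 drops to a single bond. The labelled atoms bear 0.41 e less charge, whatever its sign, at the transition state than at the reactant end of the path. In every 100 steps computed alike whose labelled atoms bear over 0.10 e less charge, signs aside, at the transition state, acetonitrile in the conductor-like model lowers the barrier in 31, raises it in 34 and leaves it about the same in 35: this step belongs to the 34 with the higher barrier; in SMD acetonitrile raises this step's barrier.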